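`C[C:6](=[NH:8])[O:9][CH2:2]/[CH:5]=[CH:3]/C1OCCO1`

Let us start with the ring of six atoms in which the bonds change, N8, C6, O9, C2, C5 and C3, and put the reaction on the board: `C[C:6](=[NH:8])[O:9][CH2:2]/[CH:5]=[CH:3]/C1OCCO1>>C[C:6]([NH:8][C@H:3](C1OCCO1)[CH:5]=[CH2:2])=[O:9]`.

The step drawn here, read from left to right, is a [3,3]-sigmatropic rearrangement of an allylic imidate to an amide (the Overman type).

Going round the ring, N8-C3 forms and O9-C2 breaks. C6-O9 rises to a double bond and N8-C6 drops to a single bond, while C2-C5 rises to a double bond and C5-C3 drops to a single bond. C3 carries a five-membered ring with two oxygens, and that ring stays as drawn on both sides. The calculation finds a chair for the six reacting atoms at the saddle point.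

How high does that saddle point stand above the reactant? And when we say "the barrier", which number do we mean: which kind of energy, which level, which medium?

Unless something else is named, an energy here is an electronic energy at ωB97M-V/def2-TZVP on geometries from B3LYP-D3(BJ)/def2-SVP in the gas phase and a barrier is counted from the reactant at its lowest located minimum. On that convention the climb comes to a 39.3 kcal/mol barrier above the reactant at its lowest located minimum, in electronic energy at ωB97M-V/def2-TZVP//B3LYP-D3(BJ)/def2-SVP in the gas phase.

Now we walk through the kinds of energy, one at a time. Zero-point energy is the vibrational energy that a molecule holds even in its lowest vibrational state. With that term in place we have a 37.9 kcal/mol barrier above the reactant at its lowest located minimum, in electronic energy with zero-point energy at ωB97M-V/def2-TZVP//B3LYP-D3(BJ)/def2-SVP in the gas phase. Enthalpy comes next, with a 37.5 kcal/mol barrier above the reactant at its lowest located minimum, in enthalpy at ωB97M-V/def2-TZVP//B3LYP-D3(BJ)/def2-SVP in the gas phase. For the harmonic treatment of free energy, we write down a 39.7 kcal/mol barrier above the reactant at its lowest located minimum, in free energy (harmonic, 1 atm) at ωB97M-V/def2-TZVP//B3LYP-D3(BJ)/def2-SVP in the gas phase. Moving the standard state, the board carries a 39.7 kcal/mol barrier above the reactant at its lowest located minimum, in free energy (harmonic, 1 M) at ωB97M-V/def2-TZVP//B3LYP-D3(BJ)/def2-SVP in the gas phase. Then the low modes get their own treatment, and we reach a 38.8 kcal/mol barrier above the reactant at its lowest located minimum, in free energy (low modes after Grimme, 1 atm) at ωB97M-V/def2-TZVP//B3LYP-D3(BJ)/def2-SVP in the gas phase. The standard state moves once again, and we note a 38.8 kcal/mol barrier above the reactant at its lowest located minimum, in free energy (low modes after Grimme, 1 M) at ωB97M-V/def2-TZVP//B3LYP-D3(BJ)/def2-SVP in the gas phase.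

What happens if we hold the geometries and change the level?

On the geometries optimised at B3LYP-D3(BJ)/def2-SVP, the saddle point's and those of the minima on both sides, the barrier in electronic energy above the reactant at its lowest located minimum in the gas phase comes to 33.5 kcal/mol at B3LYP-D3(BJ)/def2-SVP, 33.5 kcal/mol at B3LYP-D3(BJ)/def2-TZVP, 39.9 kcal/mol at M06-2X/6-311+G(d,p) and 39.3 kcal/mol at ωB97M-V/def2-TZVP.

We take the shifts in turn against the geometry's own level. From B3LYP-D3(BJ)/def2-SVP to B3LYP-D3(BJ)/def2-TZVP//B3LYP-D3(BJ)/def2-SVP the barrier, counted from the reactant at its lowest located minimum, moves by 0.0 kcal/mol: the two values count as about the same; both barriers are in electronic energy in the gas phase. With B3LYP-D3(BJ)/def2-SVP as the reference, M06-2X/6-311+G(d,p)//B3LYP-D3(BJ)/def2-SVP gives a barrier, counted from the reactant at its lowest located minimum, that is 6.4 kcal/mol higher, in electronic energy in the gas phase.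

Last on the board, what does a continuum medium around the molecule do to the barrier? Going from the gas phase to a conductor-like polarizable continuum model of acetonitrile at B3LYP-D3(BJ)/def2-SVP, in electronic energy, moves the barrier, counted from the reactant at its lowest located minimum, by 0.5 kcal/mol: the two values count as about the same. Going from the gas phase to the SMD (solvation model based on density) continuum model of acetonitrile at B3LYP-D3(BJ)/def2-SVP, in electronic energy, moves the barrier, counted from the reactant at its lowest located minimum, by 0.3 kcal/mol: the two values count as about the same.

Now the second medium, under the same two models. Going from the gas phase to a conductor-like polarizable continuum model of toluene at B3LYP-D3(BJ)/def2-SVP, in electronic energy, moves the barrier, counted from the reactant at its lowest located minimum, by 0.2 kcal/mol: the two values count as about the same. Going from the gas phase to the SMD (solvation model based on density) continuum model of toluene at B3LYP-D3(BJ)/def2-SVP, in electronic energy, moves the barrier, counted from the reactant at its lowest located minimum, by 0.2 kcal/mol: the two values count as about the same.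

Where does the step lead?

The path ends with a reaction energy of -18.0 kcal/mol between the minima at the two ends of the path, in electronic energy at ωB97M-V/def2-TZVP//B3LYP-D3(BJ)/def2-SVP in the gas phase. The geometry's own level has a reaction energy of -19.9 kcal/mol between the minima at the two ends of the path, in electronic energy at B3LYP-D3(BJ)/def2-SVP in the gas phase.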